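Bonds to track in `Fc1ccc([C:6]([S:4][CH2:3][CH:9]=[CH2:1])=[CH2:7])cc1>>Fc1ccc([C:6](=[S:4])[CH2:7][CH2:1][CH:9]=[CH2:3])cc1`: C7-C1 forms and S4-C3 breaks. So one carbon-carbon bond is made and one carbon-sulfur bond is lost, and the other four changes are double bonds moving along the chain.

Left side, `[CH2:1]=[CH:9][CH2:3][S:4][C:6](=[CH2:7])c1ccc(F)cc1`, atom by atom. C6 carries the para-fluorophenyl ring and S4, and it holds the terminal methylene C7 by a double bond. S4 has a second neighbour, the methylene C3. C3 is bonded to C9, the inner carbon of the allyl arm, and C9 holds the terminal methylene C1 by a double bond. So S4 links a vinyl arm to an allyl arm, and the ends of those two arms are C7 and C1, the pair that has to join.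

The four other changes, one by one: C6-S4 rises to a double bond, C7-C6 drops to a single bond, C3-C9 rises to a double bond, C9-C1 drops to a single bond. Each of C6 and C9 thus trades one double-bond partner for another.

Right side, `[CH2:3]=[CH:9][CH2:1][CH2:7][C:6](=[S:4])c1ccc(F)cc1`: C6 still carries the para-fluorophenyl ring, S4 is bonded to C6 alone, and C7 has become a methylene linking C6 to C1. C1 is bonded to C9, and C3 is now the terminal methylene. The allyl unit has changed ends: it was tied through C3 to sulfur, and it is now tied through C1 to carbon. No hydrogen changes place, and the fluorine and its ring stay untouched.

At the saddle point the reacting atoms C7, C6, S4, C3, C9 and C1 form a ring of six atoms, a chair.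

Each number in a solvent rests on single points at the gas-phase geometries, in electronic energy at B3LYP-D3(BJ)/def2-SVP, and is set against the gas phase; the barrier is counted from the minimum at the reactant end of the path; up to 0.5 kcal/mol counts as about the same. For this step the calculation finds a barrier of 19.0 kcal/mol in the gas phase. In acetonitrile the conductor-like model lowers the barrier by 0.9 kcal/mol and SMD lowers it by 1.5 kcal/mol. In toluene the conductor-like model lowers the barrier by 0.4 kcal/mol and SMD lowers it by 1.0 kcal/mol: the first counts as about the same as in the gas phase. Between the two solvents in the conductor-like model the barrier differs by 0.5 kcal/mol, which counts as about the same. By charge is meant the IAO charge. The labelled atoms as drawn are C7, C6, S4, C3, C9 and C1, the six atoms of the chain: C7-C1 forms, S4-C3 breaks, C6-S4 and C3-C9 rise to double bonds, and C7-C6 and C9-C1 drop to single bonds. Signs aside, the labelled atoms bear 0.21 e less charge at the transition state than at the reactant end of the path. Of every 100 steps computed alike whose labelled atoms bear over 0.10 e less charge, signs aside, at the transition state, acetonitrile in the conductor-like model lowers the barrier in 31, leaves it about the same in 36 and raises it in 33: this step is one of the 31 with the lower barrier; in SMD acetonitrile lowers this step's barrier.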